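The oxazol-2-yl member: `C=C[N:6]=[N+:8]=[N-:5].c1coc([C:4]#[CH:9])n1>>C=C[n:6]1[n:8][n:5][c:4](-c2ncco2)[cH:9]1`. The 2-fluorophenyl member: `C=C[N:6]=[N+:8]=[N-:5].Fc1ccccc1[C:4]#[CH:9]>>C=C[n:6]1[n:8][n:5][c:4](-c2ccccc2F)[cH:9]1`.

Each of the two reactions drawn here, read from left to right, is a 1,3-dipolar cycloaddition of an azide to an alkyne.

Same in both: the azide partner is vinyl azide, a vinyl group on N6 of the chain N6, N8, N5, with a formal plus charge on N8 and a formal minus charge on N5. The alkyne in each is terminal: C9 carries a hydrogen, C4 carries the group. Both reactions make the same two new bonds, N6-C9 and N5-C4, closing the two ends of the azide chain onto the two alkyne carbons. No bond breaks as drawn: the azide chain stays connected, and C9-C4, triple in the alkyne, ends up as a ring bond. The one thing changed is the group on C4. It sits directly on a reacting atom: C4 is the alkyne end of the new bond N5-C4. In the oxazol-2-yl member it is a five-membered ring holding one oxygen and one nitrogen, joined to C4 through the ring carbon between those two. In the 2-fluorophenyl member it is a benzene ring joined to C4, with fluorine on the ring carbon next to the point of attachment. The products are triazoles: five-membered rings of N6, N8, N5, C4 and C9, with vinyl on N6, hydrogen on C9, and the oxazol-2-yl or 2-fluorophenyl group on C4.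

At 1.0 kcal/mol or less a gap counts as too close to call; one set of geometries, from B3LYP-D3(BJ)/def2-SVP, serves both levels; both members' barriers are counted from the separated molecules; every barrier below is an electronic energy in the gas phase.

At B3LYP-D3(BJ)/def2-SVP one finds a barrier of 14.4 kcal/mol for the oxazol-2-yl member and of 15.5 kcal/mol for the 2-fluorophenyl member; the gap is 1.1 kcal/mol, and the lower barrier is the oxazol-2-yl member's.

At B3LYP-D3(BJ)/def2-TZVP, the oxazol-2-yl member has a barrier of 18.0 kcal/mol and the 2-fluorophenyl member one of 19.3 kcal/mol; between the two lies a gap of 1.3 kcal/mol, the oxazol-2-yl member being the lower.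

The change from B3LYP-D3(BJ)/def2-SVP to B3LYP-D3(BJ)/def2-TZVP moves the oxazol-2-yl member's barrier by +3.6 kcal/mol and the 2-fluorophenyl member's by +3.8 kcal/mol; with its sign, as the 2-fluorophenyl member's barrier less the oxazol-2-yl member's, the gap reads +1.1 kcal/mol and then +1.3 kcal/mol: a move of 0.2 kcal/mol.

Across 420 counted pairs of 327 reactions in this class, the sizes of the moves have these medians: 3.9 kcal/mol for a barrier, 0.3 kcal/mol for a gap; for eight of ten gaps the move is 0.7 kcal/mol or less; where the gap is called at B3LYP-D3(BJ)/def2-SVP, in 226 pairs, the order holds at B3LYP-D3(BJ)/def2-TZVP in 183, turns in 1 and is too close to call in 42; this pair is among those counted.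

As for a further pair of this class, the gap at B3LYP-D3(BJ)/def2-TZVP is estimated as the gap at B3LYP-D3(BJ)/def2-SVP, plus or minus 0.7 kcal/mol in eight cases of ten; the barriers themselves move at least twice as far: 3.9 kcal/mol in the median against 0.3 kcal/mol; these numbers leave aside how near either level comes to the truth.

This pair's gap moves by 0.2 kcal/mol, within the 0.7 kcal/mol that eight of ten keep; and the order stands: the lower barrier is the oxazol-2-yl member's at B3LYP-D3(BJ)/def2-SVP and at B3LYP-D3(BJ)/def2-TZVP.

How often such an estimate holds was counted on some computed cases of the class; for further cases it may hold less often.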